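`COC/[CH:3]=[CH:5]\[CH2:4][O:9][C:7]#[N:1]>>COC[C@H:3]([CH:5]=[CH2:4])[N:1]=[C:7]=[O:9]`

`CC(C)O/[CH:3]=[CH:5]\[CH2:4][O:9][C:7]#[N:1]>>CC(C)O[C@@H:3]([CH:5]=[CH2:4])[N:1]=[C:7]=[O:9]`

The two reactions shown share their class: either one, taken from left to right as drawn, is a [3,3]-sigmatropic rearrangement of an allylic cyanate or thiocyanate to an isocyanate or isothiocyanate.

A single group separates the two reactions: C3 carries a methoxymethyl group in the methoxymethyl member and an isopropoxy group in the isopropoxy member. The left-hand side of each reaction is an allylic cyanate, built on the carbon chain C3, C5, C4, with a double bond C5-C3; C4 is bonded to O9, O9 to C7, and C7 to N1 through a triple bond. The right-hand side of each is an isocyanate, in which C3 is bonded to N1 and also carries a terminal vinyl group made up of C5 and C4.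

The bond changes are the same in both members. The new bond on the right-hand side is the single bond N1-C3, and the single bond O9-C4 is lost. C5-C3 drops to a single bond, whereas C4-C5 rises to a double bond. C7-O9 rises to a double bond, and N1-C7, triple on the left-hand side, is double on the right-hand side.

The changed group stands on C3 on both sides, an atom whose bonds change. The methoxymethyl group is joined to C3 through its methylene carbon, which places its oxygen one carbon away from C3; the isopropoxy group is joined to C3 directly through its oxygen.

Structures are not part of the comparison: reactants and products are those of B3LYP-D3(BJ)/def2-SVP, and so are the harmonic frequencies; a difference of 1.0 kcal/mol or less is too close to call; above that, the lower reaction energy is the more negative or less positive one; both reaction energies are defined alike: the difference between the reactant and the product, each at its lowest located minimum, with the left-hand side subtracted; only the kind of energy changes; level and medium stay B3LYP-D3(BJ)/def2-SVP and the gas phase; the conditions behind a free energy are an ideal gas at 1 atm for each molecule, and 298.15 K. The reaction energies in electronic energy are -31.1 kcal/mol (the methoxymethyl member) and -25.0 kcal/mol (the isopropoxy member); the methoxymethyl member's reaction energy is the lower of the two, by 6.1 kcal/mol. The methoxymethyl member's reaction energy in free energy amounts to -31.3 kcal/mol, the isopropoxy member's to -25.6 kcal/mol: a difference of 5.7 kcal/mol, and the methoxymethyl member lies lower. On paper, the isopropoxy member's reaction forwards and the methoxymethyl member's backwards add up to an exchange, whose energy is the isopropoxy member's reaction energy less the methoxymethyl member's. On going from electronic energy to free energy the reaction energy of the methoxymethyl member shifts by -0.2 kcal/mol, the one of the isopropoxy member by -0.6 kcal/mol: the difference goes from +6.1 kcal/mol to +5.7 kcal/mol, a change of 0.4 kcal/mol. In this class, where 205 pairs of 147 reactions are counted, the median sizes are 0.6 kcal/mol for the shift of a reaction energy and 0.7 kcal/mol for the change of a difference; in eight pairs out of ten the change stays at 1.3 kcal/mol or less; a lower member can be named in electronic energy in 151 pairs: in free energy the same member is lower in 121, the other in none, and the call is too close in 30; that count includes this pair. If a further pair from the class is to be judged, take the difference as it stands in electronic energy and use that value in free energy: eight pairs out of ten stay within 1.3 kcal/mol; the lower member stays the lower in 121 of 151 pairs that can be ranked; here the difference is no steadier than a single reaction energy, whose median shift is 0.6 kcal/mol against 0.7 kcal/mol; what is measured is the change of the kind of energy, not the error of the harmonic treatment. Carried over unchanged, this pair's difference would be off by 0.4 kcal/mol, within the 1.3 kcal/mol allowed; the methoxymethyl member stays the lower member, in electronic energy and in free energy.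

How often such an estimate holds was counted on some computed cases of the class; for further cases it may hold less often.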